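The forecaster thought of the opposite charges on nearby atoms before anything else. The drawing it had to go on was this: `C1CC[NH+:5]([C@@]([C@@](C)(CCCCn2c3NC=NC[C@@H](c3nc2)O)C(=O)NC2CCCCC2)([O-:3])OC)C1.c1ccc[c:2](=[O:8])[nH:9]1>>[OH:3][C@@](OC)([N:5]1CCCC1)[C@](C(=O)NC1CCCCC1)(CCCCn1c2NC=NC[C@@H](c2nc1)O)C.c1cc[n:9][c:2](c1)[OH:8]`. As drawn, the step is a proton relay by way of 2-pyridone that turns a zwitterionic tetrahedral adduct into the neutral one. In the substrate O3 carries the negative charge and N5 the positive one, with H5 on N5. The pyridone has H9 on N9 and O8 on C2. Across the arrow O3-H9 and H5-O8 form, while N5-H5 and N9-H9 break.

The forecaster reasoned that such charge separation would be very costly in the gas phase. The forecaster judged the alkoxide oxygen to be an extremely strong base and the ammonium nitrogen a strong acid. The step should therefore be strongly downhill. The forecaster inferred that such a driving force would give an early, low barrier. Only a small movement of the heavy atoms should be needed. With the partners bound together at the start, the entropy penalty should also be small. Zero-point loss in the two stretching modes should bring the free energy barrier down further.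

The forecaster pictured both protons moving in one concerted but uneven act. The forecaster reasoned that the alkoxide oxygen O3 would pull H9 first. H9 should lie past the midpoint and close to O3 at the saddle point. H5 should be moderately stretched from its normal length on N5 in that structure, with O8 drawing it away.

In all that comes next, barriers start from the reactant-side minimum, as gas-phase free energy (Grimme's treatment of low modes, 298 K, 1 atm); in that minimum the molecules lie together as one complex. The source of structures and energies is a neural network potential, OrbMol v2.

The step has a 3.0 kcal/mol barrier. The blind guess of 3.0 kcal/mol for the barrier came out right to the printed digit. Next comes a 0.5 kcal/mol reaction energy, between the minima at either end, where the products remain together as one complex. At this level and between these minima, the guess of a strongly downhill step did not hold. The start is one located arrangement of the partners, in one conformer, which need not be the lowest.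

GFN2-xTB supplied the Wiberg bond orders. The proton to look at now is H9. The reactant side has N9-H9 measuring 1.05 Å at the reactant end of the path, and the saddle point has N9-H9 measuring 1.35 Å at the saddle. The same picture has O3-H9 at 1.16 Å in the transition structure. The forecast of 1.12 Å for O3-H9 lay 0.04 Å too short. Across the arrow stands O3-H9 at 0.99 Å at the path's end. Back at the saddle point, the calculation returns a bond order of 0.37 for N9-H9 in the transition state and a bond order of 0.50 for O3-H9.

The carbon-oxygen bond of the pyridone shows a bond order of 1.40 for O8-C2. O8 meets H5 in that picture with H5-O8 of length 1.52 Å at the saddle and a bond order of 0.18 for H5-O8. The product side then has H5-O8 of length 1.00 Å at the path's product end.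

The remaining bond is N5-H5. The saddle point gives it a bond order of 0.71 for N5-H5 in the transition state. The reactant side has N5-H5 measuring 1.04 Å at the reactant end, and the saddle point has N5-H5 at 1.09 Å in the transition structure. The forecast of 1.20 Å for N5-H5 ended up 0.11 Å too long. The potential approximates ωB97M-V/def2-TZVPD. The energy of the saddle point was lowered by three tenths of a kcal/mol, to match DFT on similar steps. A hydrogen bond that is not drawn joins a hydrogen on nitrogen of the substrate to O3 at all three points.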